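`CC(=O)[C:8]#[N+:9][O-:3].CS(=O)(=O)/[CH:4]=[CH:5]/C`

The acetyl group sits right on C8, the carbon end of the nitrile oxide `CC(=O)[C:8]#[N+:9][O-:3]`. C8 is joined to N9 by a triple bond, N9 carries the formal plus charge, and O3, bonded to N9, carries the formal minus charge. The other partner is the vinyl sulfone `CS(=O)(=O)/[CH:4]=[CH:5]/C`. In it, C4 bears the methylsulfonyl group, C5 bears a methyl group, each of these carbons carries one hydrogen, and the two groups stand trans across the C5-C4 double bond.

The alkene offers two carbons to the two ends of the nitrile oxide, and there are two ways of pairing them. The reaction as drawn takes one of those ways: `CC(=O)[C:8]#[N+:9][O-:3].CS(=O)(=O)/[CH:4]=[CH:5]/C>>CC(=O)[C:8]1=[N:9][O:3][C@H:4](S(C)(=O)=O)[C@H:5]1C`. C8 pairs with C5, the carbon with the methyl group, and O3 pairs with C4, the carbon with the sulfonyl group.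

Read around the product `CC(=O)[C:8]1=[N:9][O:3][C@H:4](S(C)(=O)=O)[C@H:5]1C`, the new ring has five atoms: C8, N9, O3, C4 and C5. The acetyl group is still on C8, now a ring carbon doubly bonded to N9. The sulfonyl group stands on C4, next to the ring oxygen, and the methyl group stands on C5, next to C8. The acetyl and methyl groups therefore end up on neighbouring ring carbons. C4 and C5 are drawn as stereocentres, each with its hydrogen, and the formal charges on N9 and O3 are gone from the drawing.

Two bonds form, C8-C5 and O3-C4. C5-C4 drops to a single bond and C8-N9 drops to a double bond. The acetyl carbonyl and the two sulfonyl oxygens take part in none of these changes as drawn. At the saddle point of this step the reacting atoms form a ring of five atoms.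

No structure was relaxed in a solvent: each number there rests on single points at the gas-phase geometries and is set against the gas phase; energies are electronic, at B3LYP-D3(BJ)/def2-SVP, the barrier counted from the complex of the two partners; 0.5 kcal/mol or less counts as about the same. The calculation puts this step at a barrier of 16.9 kcal/mol in the gas phase. In the conductor-like model acetonitrile lowers the barrier by 1.8 kcal/mol and toluene lowers it by 0.9 kcal/mol. In SMD acetonitrile lowers the barrier by 1.9 kcal/mol and toluene lowers it by 0.6 kcal/mol. For each solvent the two continuum models, the conductor-like one and SMD, give barriers within 0.5 kcal/mol of each other. Charges are IAO charges. The labelled atoms are C8, N9 and O3 of the nitrile oxide and C4 and C5 of the vinyl sulfone, and at them C8-C5 and O3-C4 form, C5-C4 drops to a single bond and C8-N9 drops to a double bond. The labelled atoms bear 0.18 e less charge, whatever its sign, at the transition state than at the reactant end of the path. Of every 100 steps computed alike whose labelled atoms bear over 0.10 e less charge, signs aside, at the transition state, acetonitrile in the conductor-like model lowers the barrier in 31, leaves it about the same in 37 and raises it in 32: this step is one of the 31 with the lower barrier; in SMD acetonitrile lowers this step's barrier.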